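Student: In `C=[C:4]([CH3:9])[C:3](C)(C)[N:2]=O>>C=[C:4]=[C:3](C)C.O=[N:2][CH3:9]`, which bonds change, and how large is the correction to the barrier of this step?

Tutor: The bonds change in a ring of four atoms at the saddle point: C3, C4, C9 and N2, taken in that order round the ring. A carbon-nitrogen bond forms, a carbon-carbon bond breaks, a carbon-nitrogen bond breaks and a carbon-carbon single bond becomes a double bond: this step and the other members of its class, steps that start from one molecule, taken from two public data sets and computed anew, share this pattern of bonds. The sorting looks at the changing bonds and at which of them share an atom, at nothing beyond in the molecule; the members hold up to 10 non-hydrogen atoms. Let us start with the reactant, an open-chain nitroso compound of eight non-hydrogen atoms, six of them carbon. N2 bears a double bond to oxygen and a single bond to C3. C3 is a quaternary carbon: it bears two methyl groups, N2 and C4. C4 is an alkene carbon: it bears the methyl carbon C9, C3 and a double bond to a terminal methylene group. No atom carries a formal charge. C9 starts on C4 and ends on N2: C4-C9 breaks and C9-N2 forms. C3-N2 breaks in the same step, and C3-C4 rises to a double bond. One molecule gives two. C4 now bears two double bonds, one to C3 and one to the methylene carbon, in an allene of five carbons. The second product, nitrosomethane, has N2 bearing C9 by a single bond and oxygen by a double bond.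

In this class one molecule passes through the saddle point; level, geometries and harmonic frequencies: B3LYP-D3(BJ)/def2-SVP; an ideal gas, 298.15 K, 1 atm; barriers count from the minimum at the reactant end of the path. Three terms lead from the electronic barrier to the free energy of activation: zero-point energy, thermal enthalpy, and minus the temperature times the entropy, each as a change. The electronic barrier of this step, 75.2 kcal/mol, becomes 71.4 kcal/mol in free energy: the correction amounts to -3.8 kcal/mol. One molecule keeps its translation and nearly all its rotation: the entropy term alone comes to -0.7 kcal/mol. Counted over 387 of the class's steps, the correction has a median of -1.9 kcal/mol; the middle four fifths reach from -3.4 kcal/mol to -0.8 kcal/mol; the step told here lies under that range. The rule to carry over: electronic barrier less 1.9 kcal/mol gives the barrier in free energy, within 1.5 kcal/mol for at least four in five counted steps. For this step the median correction gives 73.3 kcal/mol, the computed barrier 71.4 kcal/mol: a gap of 1.9 kcal/mol, outside the margin.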